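Four bonds are made or broken in `O=[c:7]1[o:4][n:1][c:5](-[c:3]2ccc(-c3ccc(F)cc3)nc2)[o:2]1>>O=[C:7]=[O:4].Fc1ccc(-c2cc[c:3]([N:1]=[C:5]=[O:2])cn2)cc1`, and we write them on the board by their labels. C3-N1 forms. C3-C5, N1-O4 and C7-O2 break. Let us read the left side slowly. A ring of five atoms runs through C7, O4, N1, C5 and O2, and at C5 it carries the pyridine ring through C3. So C3 exchanges C5 for N1 as its partner, and the ring of five opens at two places. On the right, C7 and O4 leave as carbon dioxide, and O4-C7 rises to a double bond. N1, C5 and O2 stay on C3 as the isocyanate, and C5-O2 rises to a double bond.

The step drawn here, read from left to right, is a loss of carbon dioxide from a dioxazolone to an isocyanate (the Lossen type).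

Our saddle point and the minima on both sides are optimised at B3LYP-D3(BJ)/def2-SVP, and every other level on the board is a single point on those geometries. How high does the saddle point stand above the reactant at that level? What do the other levels give for these structures, and how far does each number lie from the first one?

Energies are given in electronic energy at B3LYP-D3(BJ)/def2-SVP in the gas phase, unless something else is named, and a barrier is counted from the reactant at its lowest located minimum. The calculation gives the step a 41.8 kcal/mol barrier in electronic energy above the reactant at its lowest located minimum at B3LYP-D3(BJ)/def2-SVP in the gas phase. The first single point yields a 41.0 kcal/mol barrier in electronic energy above the reactant at its lowest located minimum at B3LYP/6-31G(d)//B3LYP-D3(BJ)/def2-SVP in the gas phase. Next stands a 42.2 kcal/mol barrier in electronic energy above the reactant at its lowest located minimum at B3LYP/def2-SVP//B3LYP-D3(BJ)/def2-SVP in the gas phase. Then we have a 52.4 kcal/mol barrier in electronic energy above the reactant at its lowest located minimum at M06-2X/6-31G(d)//B3LYP-D3(BJ)/def2-SVP in the gas phase. The remaining name on the board comes with two basis sets. One carries a 49.0 kcal/mol barrier in electronic energy above the reactant at its lowest located minimum at ωB97X-D/def2-SVP//B3LYP-D3(BJ)/def2-SVP in the gas phase, and the other carries a 42.8 kcal/mol barrier in electronic energy above the reactant at its lowest located minimum at ωB97X-D/6-311+G(d,p)//B3LYP-D3(BJ)/def2-SVP in the gas phase.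

Now the reaction energies. How do the two ends of the step lie relative to each other? We start the new column with a reaction energy of -41.4 kcal/mol in electronic energy between the separate, relaxed molecules of the two sides at B3LYP-D3(BJ)/def2-SVP in the gas phase. Keeping our order of names, we write down a reaction energy of -39.7 kcal/mol in electronic energy between the separate, relaxed molecules of the two sides at B3LYP/6-31G(d)//B3LYP-D3(BJ)/def2-SVP in the gas phase, and then a reaction energy of -44.9 kcal/mol in electronic energy between the separate, relaxed molecules of the two sides at B3LYP/def2-SVP//B3LYP-D3(BJ)/def2-SVP in the gas phase. The third line of the column holds a reaction energy of -32.6 kcal/mol in electronic energy between the separate, relaxed molecules of the two sides at M06-2X/6-31G(d)//B3LYP-D3(BJ)/def2-SVP in the gas phase. The column closes with a reaction energy of -40.2 kcal/mol in electronic energy between the separate, relaxed molecules of the two sides at ωB97X-D/def2-SVP//B3LYP-D3(BJ)/def2-SVP in the gas phase, and with a reaction energy of -44.6 kcal/mol in electronic energy between the separate, relaxed molecules of the two sides at ωB97X-D/6-311+G(d,p)//B3LYP-D3(BJ)/def2-SVP in the gas phase.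

We return to the barriers and set each one against the number we started from, in the order we have used so far. For the first single point, going from B3LYP-D3(BJ)/def2-SVP to B3LYP/6-31G(d)//B3LYP-D3(BJ)/def2-SVP, in electronic energy in the gas phase, moves the barrier, counted from the reactant at its lowest located minimum, by 0.8 kcal/mol, which counts as about the same. For the second, going from B3LYP-D3(BJ)/def2-SVP to B3LYP/def2-SVP//B3LYP-D3(BJ)/def2-SVP, in electronic energy in the gas phase, moves the barrier, counted from the reactant at its lowest located minimum, by 0.4 kcal/mol, which counts as about the same. For the third single point, going from B3LYP-D3(BJ)/def2-SVP to M06-2X/6-31G(d)//B3LYP-D3(BJ)/def2-SVP, in electronic energy in the gas phase, raises the barrier, counted from the reactant at its lowest located minimum, by 10.6 kcal/mol. With the fourth, going from B3LYP-D3(BJ)/def2-SVP to ωB97X-D/def2-SVP//B3LYP-D3(BJ)/def2-SVP, in electronic energy in the gas phase, raises the barrier, counted from the reactant at its lowest located minimum, by 7.2 kcal/mol. And with the fifth, going from B3LYP-D3(BJ)/def2-SVP to ωB97X-D/6-311+G(d,p)//B3LYP-D3(BJ)/def2-SVP, in electronic energy in the gas phase, moves the barrier, counted from the reactant at its lowest located minimum, by 1.0 kcal/mol, which counts as about the same.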